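`CCc1ccc[n:5][c:8]1[N:3]=[N+:1]=[N-:9]>>CCc1ccc[n:5]2[c:8]1[n:3][n:1][n:9]2`

`C[Si](C)(C)Cc1ccc[n:5][c:8]1[N:3]=[N+:1]=[N-:9]>>C[Si](C)(C)Cc1ccc[n:5]2[c:8]1[n:3][n:1][n:9]2`

Read from left to right, both reactions drawn here are of one class: each is an azide-tetrazole ring closure.

The same core does the work in both reactions: a pyridine ring with ring nitrogen N5 and, bonded to it, ring carbon C8, which carries an azide chain. That chain runs from N3 on C8 through N1 to the end nitrogen N9. In the ethyl member and the (trimethylsilyl)methyl member alike, the end of the chain bonds to the ring nitrogen: N5-N9 forms, and it is the one new bond as drawn. No bond is drawn as breaking, and the chain stays attached at C8. The formal charges drawn on the azide are gone from the product.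

The one group that differs stands on the ring carbon next to C8. That ring carbon gains no bond as drawn, and the group itself takes no part in the drawn bond change. In the ethyl member the group is a two-carbon chain. In the (trimethylsilyl)methyl member it is a methylene carbon on the ring, joined to a silicon that bears three methyl groups.

Each product is a fused bicycle: a six-membered ring joined to a five-membered ring of four nitrogens and one carbon. The two rings share N5 and C8.

The zero of both barriers is the reactant at its lowest located minimum; no lower barrier is named where the two lie within 1.0 kcal/mol; all barriers here are electronic energies from one level, B3LYP-D3(BJ)/def2-SVP; one set of geometries, from the gas phase, serves both media.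

For the ethyl member the barrier in the gas phase is 19.5 kcal/mol, for the (trimethylsilyl)methyl member it is 20.0 kcal/mol, a gap of 0.5 kcal/mol: too close to call.

The barriers in a conductor-like polarizable continuum model of acetonitrile are 18.5 kcal/mol for the ethyl member and 19.6 kcal/mol for the (trimethylsilyl)methyl member, a gap of 1.1 kcal/mol with the ethyl member as the lower.

From the gas phase to the conductor-like model of acetonitrile the ethyl member's barrier moves by -1.0 kcal/mol and the (trimethylsilyl)methyl member's by -0.4 kcal/mol; with its sign, as the (trimethylsilyl)methyl member's barrier less the ethyl member's, the gap reads +0.5 kcal/mol and then +1.1 kcal/mol: a move of 0.6 kcal/mol.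

For the 424 pairs counted in this class, which 368 reactions make up, a single barrier moves by a median of 1.0 kcal/mol, the gap of a pair by a median of 0.3 kcal/mol, signs left aside; eight of ten gaps stay within 0.5 kcal/mol; among the 82 pairs with a called gap in the gas phase the order is the same in the conductor-like model of acetonitrile for 59, the other way round for none and too close to call for 23; the count takes in this pair too.

With a further pair of the class in view, the gap in the gas phase stands for the gap in the conductor-like model of acetonitrile, give or take 0.5 kcal/mol in eight cases of ten; a barrier by itself moves by 1.0 kcal/mol in the median, at least twice as far as a gap (0.3 kcal/mol); these numbers leave aside how near the continuum model comes to the truth.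

This pair's own move of the gap, 0.6 kcal/mol, lies beyond the 0.5 kcal/mol that covers eight cases of ten; the order of the two is too close to call in the gas phase and called in the conductor-like model of acetonitrile, with the ethyl member the lower.

How often such an estimate holds was counted on some computed cases of the class; for further cases it may hold less often.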